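Start with what the drawing shows. The reactant `c1ccc(C/[CH:4]=[CH:1]\[CH2:5][O:7][CH:2]=[CH2:8])cc1` is an allyl vinyl ether. O7 sits between the methylene carbon C5 and the vinyl carbon C2, and C2 carries the unsubstituted terminal methylene C8. On the allyl side, C5 is joined to C1, and C1 is doubly bonded to C4 with the cis arrangement. C4 carries a benzyl group, that is, a methylene with a phenyl ring on it. The product `c1ccc(C[C@@H:4]([CH2:8][CH:2]=[O:7])[CH:1]=[CH2:5])cc1` is an aldehyde with a new stereocentre at C4.

Going from one drawing to the other, C8-C4 forms and O7-C5 breaks. C2-O7 rises to a double bond and C5-C1 rises to a double bond. C8-C2 drops to a single bond and C1-C4 drops to a single bond. The reacting atoms form a ring of six atoms at the transition state, and its shape is a chair.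

What would one expect from the structures alone? The forecaster reasoned that a rearrangement of this kind, with no polar or acidic help, should have a moderate barrier. It thought that the benzyl group at C4 might take a bit off through weak stabilisation of partial charge there. The forecaster judged the carbon-oxygen bond to be the weaker one, so it expected O7-C5 to change before C8-C4 along the path. The forecaster argued that trading a carbon-carbon double bond for a carbonyl group should release energy, so it expected an early transition state. The forecaster pictured a single transition state with no intermediate, so it expected the path to run in one stage.

Now to the computed path, followed from the ether end to the aldehyde end. Two conventions are needed for it. For the energies, the level is B3LYP-D3(BJ)/def2-SVP in the gas phase and the energies are given in electronic energy, unless something else is named; a barrier is counted from the minimum at the reactant end of the path. For the bonds, charges are IAO charges and bond orders are Wiberg bond orders in the IAO basis.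

The place to look is the top of the profile, with an eye on the two ends of the six-atom ring, where C8 faces C4 and where O7 faces C5. There the calculation finds that 39% into the stretch of the path in which the bonds change, the electronic energy at B3LYP-D3(BJ)/def2-SVP in the gas phase stands at 26.5 kcal/mol above the minimum at the reactant end of the path; C8-C4 is 2.39 Å long (bond order 0.29), O7-C5 is 1.93 Å long (0.43). On the location of the saddle point, the transition state comes at 39% of the stretch of the path in which the bonds change. With respect to its character: the blind forecast that the transition state would be early does not hold: judged by how far the bond changes have come, the transition state is central.

How high is the climb? The path itself shows a barrier in electronic energy above the minimum at the reactant end of the path at B3LYP-D3(BJ)/def2-SVP in the gas phase that comes to 26.5 kcal/mol. A single-point energy on the same geometries yields a barrier in electronic energy above the minimum at the reactant end of the path at ωB97M-V/def2-TZVP//B3LYP-D3(BJ)/def2-SVP in the gas phase that comes to 31.3 kcal/mol. The blind forecast of 28.0 kcal/mol for the barrier in electronic energy above the minimum at the reactant end of the path at B3LYP-D3(BJ)/def2-SVP in the gas phase came out 1.5 kcal/mol too high, which counts as a hit.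

Which of the two bonds stands where at the top? The bond orders say that at the transition state, O7-C5 is further along than C8-C4. Along the whole stretch, O7-C5 reaches half of its change at 36% of the stretch of the path in which the bonds change, and C8-C4 reaches half of its change at 55% of that stretch. As for the sequence, the blind forecast that O7-C5 would change before C8-C4 along the path has the numbers leaning in its favour: they put O7-C5 ahead, though not by enough on every measure for a firm call.

Next comes the product end, where the thing to check is the new link from C8 to C4 and the gap between O7 and C5. At that end, 100% into the stretch of the path in which the bonds change, the electronic energy at B3LYP-D3(BJ)/def2-SVP in the gas phase stands at 4.9 kcal/mol below the minimum at the reactant end of the path; C8-C4 is 1.64 Å long (bond order 0.91), O7-C5 is 2.45 Å long (0.03). What remains is the overall form of the profile between the two ends: the blind forecast that the path would run in one stage holds: the path runs in one stage.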